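`Fc1c(F)c(F)c(/[CH:8]=[CH:4]\[O:9][CH2:1][CH:2]=[CH2:3])c(F)c1F`

Look at what sits on the reacting atoms. C8 carries a pentafluorophenyl group and is double-bonded to C4, and C4 carries the oxygen O9. O9 is joined to C1, the methylene end of an allyl group that runs on through C2 to the terminal carbon C3. Here is the step: `Fc1c(F)c(F)c(/[CH:8]=[CH:4]\[O:9][CH2:1][CH:2]=[CH2:3])c(F)c1F>>Fc1c(F)c(F)c([C@H:8]([CH2:3][CH:2]=[CH2:1])[CH:4]=[O:9])c(F)c1F`.

The step drawn here, read from left to right, is a Claisen-type [3,3]-sigmatropic rearrangement of an allyl vinyl or allyl aryl ether, sulfide or amine.

Read the labels across the arrow. C8-C3 forms and O9-C1 breaks. C4-O9 rises to a double bond and C8-C4 drops to a single bond. C1-C2 rises to a double bond and C2-C3 drops to a single bond.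

What would you expect from these structures alone? The forecaster reasoned that the aryl group should stabilize negative charge developing at the carbon that forms the new bond. It expected this to lower the barrier somewhat against the same skeleton without that group. The forecaster argued that conjugation lost at a tetrahedral C8 should leave the product somewhat less favourable. It judged that trading a carbon-carbon double bond and a carbon-oxygen single bond for a carbon-oxygen double bond and a carbon-carbon single bond should still make the step clearly downhill.

So how high is the climb? Unless something else is named, an energy here is an electronic energy at ωB97M-V/def2-TZVP on geometries from B3LYP-D3(BJ)/def2-SVP in the gas phase and a barrier is counted from the reactant at its lowest located minimum. For this saddle point the calculation arrives at a barrier of 33.2 kcal/mol in electronic energy above the reactant at its lowest located minimum at ωB97M-V/def2-TZVP//B3LYP-D3(BJ)/def2-SVP in the gas phase. The blind forecast of 26.0 kcal/mol for the barrier in electronic energy above the reactant at its lowest located minimum at ωB97M-V/def2-TZVP//B3LYP-D3(BJ)/def2-SVP in the gas phase was 7.2 kcal/mol too low.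

From where else can you count? Move the zero and you read a barrier of 33.3 kcal/mol in electronic energy above the minimum at the reactant end of the path at ωB97M-V/def2-TZVP//B3LYP-D3(BJ)/def2-SVP in the gas phase.

What happens if you keep every geometry and change the level alone? With the saddle point and the minima on both sides kept as optimised at B3LYP-D3(BJ)/def2-SVP, the barrier in electronic energy above the reactant at its lowest located minimum in the gas phase comes to 27.1 kcal/mol at B3LYP-D3(BJ)/def2-SVP, 29.8 kcal/mol at B3LYP/6-31G(d), 34.3 kcal/mol at M06-2X/def2-TZVP, 30.6 kcal/mol at PBE0-D3(BJ)/def2-SVP and 33.2 kcal/mol at ωB97M-V/def2-TZVP. How far does each stand from the geometry's own level? Set against B3LYP-D3(BJ)/def2-SVP, B3LYP/6-31G(d)//B3LYP-D3(BJ)/def2-SVP raises the barrier, counted from the reactant at its lowest located minimum, by 2.7 kcal/mol; both barriers are in electronic energy in the gas phase. Next, set against B3LYP-D3(BJ)/def2-SVP, PBE0-D3(BJ)/def2-SVP//B3LYP-D3(BJ)/def2-SVP raises the barrier, counted from the reactant at its lowest located minimum, by 3.5 kcal/mol; both barriers are in electronic energy in the gas phase. Then, set against B3LYP-D3(BJ)/def2-SVP, M06-2X/def2-TZVP//B3LYP-D3(BJ)/def2-SVP raises the barrier, counted from the reactant at its lowest located minimum, by 7.2 kcal/mol; both barriers are in electronic energy in the gas phase.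

And where does the step lead? The path ends with a reaction energy of -15.2 kcal/mol in electronic energy between the minima at the two ends of the path at ωB97M-V/def2-TZVP//B3LYP-D3(BJ)/def2-SVP in the gas phase. The calculation also holds a reaction energy of -14.4 kcal/mol in electronic energy between the minima at the two ends of the path at B3LYP-D3(BJ)/def2-SVP in the gas phase. You can also quote a reaction energy of -16.8 kcal/mol in electronic energy between the reactant and the product, each at its lowest located minimum at ωB97M-V/def2-TZVP//B3LYP-D3(BJ)/def2-SVP in the gas phase. The blind forecast of -19.0 kcal/mol for the reaction energy in electronic energy between the reactant and the product, each at its lowest located minimum at ωB97M-V/def2-TZVP//B3LYP-D3(BJ)/def2-SVP in the gas phase was 2.2 kcal/mol too low.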